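The two reactions as drawn are the cyanomethyl member, `N#CC[C:4](=[O:10])[CH:1]=[C:9]=[O:2].C1C[C:5](=[O:3])C1>>N#CC[C:4]1=[CH:1][C:9](=[O:2])[O:3][C:5]2(CCC2)[O:10]1`, and the 3-nitrophenyl member, `O=[N+]([O-])c1cccc([C:4]([CH:1]=[C:9]=[O:2])=[O:10])c1.C1C[C:5](=[O:3])C1>>O=[N+]([O-])c1cccc([C:4]2=[CH:1][C:9](=[O:2])[O:3][C:5]3(CCC3)[O:10]2)c1`. The pair shown is made of two reactions of a single class: from left to right as drawn, a [4+2] cycloaddition of an alpha-oxoketene with a carbonyl compound to a 1,3-dioxin-4-one each time.

The cyanomethyl member and the 3-nitrophenyl member have the same ketone on the left-hand side, its carbonyl carbon C5 double-bonded to O3 and belonging to a four-membered ring. Beside it stands the alpha-oxoketene: C4 is double-bonded to O10 and joined through C1 to the ketene carbon C9, which is double-bonded to O2. The right-hand side of each member is one molecule with a new ring of six atoms. That ring runs through C4, C1, C9, O3, C5 and O10, and C5 also belongs to the four-membered ring. In both members O10-C5 forms and C9-O3 forms. O10-C4 drops to a single bond, C1-C9 drops to a single bond, and C5-O3 drops to a single bond. C4-C1 rises to a double bond. The one group that is changed stands on C4, on both sides of each reaction, and C4 is an atom whose bonds change. In the cyanomethyl member that group is a methylene carbon bearing a cyano group. In the 3-nitrophenyl member it is a benzene ring bearing a nitro group, with one ring carbon between the carbon bonded to C4 and the carbon bearing the nitro group. The cyano group and the nitro group stand further off, outside the new ring.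

Lower means further towards the negative; at 1.0 kcal/mol or less apart, two reaction energies are too close to call; what is compared throughout is the reaction energy at B3LYP-D3(BJ)/def2-SVP in the gas phase; both reaction energies are defined alike: the difference between the separate, relaxed molecules of the two sides, with the left-hand side subtracted; the structures of reactants and products were optimised once, at B3LYP-D3(BJ)/def2-SVP, and their harmonic frequencies come from that level too; free energy is meant at 298.15 K, with each molecule as an ideal gas at 1 atm; both reactions join two molecules into one; the entropy lost with the free motion of two molecules enters only the free energy, with a plus sign. In electronic energy, -28.3 kcal/mol is computed as the reaction energy of the cyanomethyl member, -30.1 kcal/mol as that of the 3-nitrophenyl member, so that the 3-nitrophenyl member lies 1.8 kcal/mol lower. Taken in free energy, the reaction energy is -8.4 kcal/mol in the cyanomethyl member's case and -9.9 kcal/mol in the 3-nitrophenyl member's: the 3-nitrophenyl member is lower in reaction energy by 1.5 kcal/mol. Subtracting the cyanomethyl member's reaction energy from the 3-nitrophenyl member's gives the energy of a formal exchange: the 3-nitrophenyl member's reaction forwards, the cyanomethyl member's backwards. The cyanomethyl member's reaction energy shifts by +19.9 kcal/mol between electronic energy and free energy; the 3-nitrophenyl member's shifts by +20.2 kcal/mol: the difference goes from -1.8 kcal/mol to -1.5 kcal/mol, a change of 0.3 kcal/mol. For this class the count runs over 824 pairs, which draw on 468 reactions: the median sizes are 19.7 kcal/mol for the shift of a reaction energy and 0.4 kcal/mol for the change of a difference; in eight pairs out of ten the change stays at 0.8 kcal/mol or less; of 551 pairs with a lower member in electronic energy, that member is still the lower in free energy in 498, the other one in 3, and the call is too close in 50; this pair was itself counted. If a further pair from the class is to be judged, carry the difference in electronic energy over unchanged; eight times out of ten the difference in free energy lies within 0.8 kcal/mol of that; the lower member stays the lower in 498 of 551 pairs that can be ranked; one reaction energy alone shifts by 19.7 kcal/mol in the median, at least double the 0.4 kcal/mol of a difference; the 0.8 kcal/mol reflects how the differences scatter, not how accurate the harmonic treatment is. For this pair the rule is off by 0.3 kcal/mol, a miss within the 0.8 kcal/mol that covers eight pairs in ten; in electronic energy as in free energy, the lower reaction energy belongs to the 3-nitrophenyl member.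

How often such an estimate holds was counted on some computed cases of the class; for further cases it may hold less often.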